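The reactant `[H]/N=[C:2]1/[CH2:1][C:3](=O)[C:5]1=C` is a ring of four carbons, C1, C2, C5 and C3. C1 is a plain methylene group. C2 carries an exocyclic imine nitrogen, C5 an exocyclic methylene group, and C3 a carbonyl oxygen. Around the ring, C1 is joined to C2 and to C3, and C5 is joined to C2 and to C3.

What has to happen? The products are `[CH2:1]=[C:2]=N`, built from C1 and C2, and `C=[C:5]=[C:3]=O`, built from C5 and C3. The ring is cut across. C1-C3 breaks and C2-C5 breaks. C1-C2 rises to a double bond, and C3-C5 rises to a double bond. No new single bond appears anywhere, and the four reacting atoms are the ring itself.

What would one expect from the structures alone? The forecaster reasoned that a four-membered ring could not split evenly, so that one ring bond should stretch while the other waits. It thought the bond between the methylene carbon and the carbonyl carbon should be the weak spot of the ring. The forecaster argued that the radical centres left by this cut would be stabilised by the neighbouring imine and by the exocyclic methylene group. The bond between the two trigonal carbons was thought to be stiffer, and it was expected to go in a second, separate phase. The forecaster held that both cumulene products would be poor in stability, so that the transition state should lie late and the barrier should be high.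

Two conventions are needed for the walk along the path: energies are given in electronic energy at B3LYP-D3(BJ)/def2-SVP in the gas phase, unless something else is named, and a barrier is counted from the minimum at the reactant end of the path. Also, by bond order is meant the Wiberg bond order in the IAO basis, by charge the IAO charge.

Where do the two ring bonds stand at a point on the reactant side of the path? The calculation gives the answer in lengths and bond orders: 27% into the stretch of the path in which the bonds change, the electronic energy at B3LYP-D3(BJ)/def2-SVP in the gas phase stands at 41.9 kcal/mol above the minimum at the reactant end of the path; C1-C3 is 1.57 Å long (bond order 0.88), C2-C5 is 2.01 Å long (0.67).

The same two bonds are the thing to watch on the product side of the path, beyond the top. There the calculation gives this state of the ring: 75% into that stretch the energy stands at 60.5 kcal/mol; C1-C3 is 2.01 Å long (bond order 0.35), C2-C5 is 2.66 Å long (0.07).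

Which of the two bonds goes ahead of the other? On the sequence, the blind forecast that C1-C3 would change before C2-C5 along the path does not hold: along the path C1-C3 lags behind C2-C5.

Do the two cuts fall apart into separate phases? On the shape of the path, the forecast that the path would run in two stages does not hold: along the path the bonds change in one stage.

Where does the top of the path lie? According to the calculation, the transition state comes at 65% of the stretch of the path in which the bonds change. On the position, the blind forecast that the transition state would be late holds: judged by how far the bond changes have come, the transition state is late.

How high is the top? The calculation gives a 62.3 kcal/mol barrier in electronic energy above the minimum at the reactant end of the path at B3LYP-D3(BJ)/def2-SVP in the gas phase. On the same geometries, the second level of theory gives a 65.6 kcal/mol barrier in electronic energy above the minimum at the reactant end of the path at ωB97M-V/def2-TZVP//B3LYP-D3(BJ)/def2-SVP in the gas phase. On the height, the blind forecast of 58.0 kcal/mol for the barrier in electronic energy above the minimum at the reactant end of the path at B3LYP-D3(BJ)/def2-SVP in the gas phase came out 4.3 kcal/mol too low.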